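The bonds that have to be made and broken are marked by the atom labels of `CC(C)(C(F)(F)F)[C:4]#[CH:8].C1CO[BH:2]O1>>CC(C)(C(F)(F)F)/[CH:4]=[CH:8]/[B:2]1OCCO1`. The step drawn here, read from left to right, is a hydroboration of an alkyne by a free monomeric borane, boron and hydrogen adding to one side over four centres. On the left stands a terminal alkyne. Its triple bond joins C4 to C8; C8 carries one hydrogen, and C4 carries a carbon that bears two methyl groups and a trifluoromethyl group. Beside it stands the borane, a five-membered ring of boron, two oxygens and two methylene carbons, in which each oxygen is bonded to B2 and the two methylene carbons are bonded to each other. B2 carries H2 as its third substituent. On the right stands one molecule, an alkenyl boronate ester. Two bonds are new: C8-B2 forms at the terminal carbon, and C4-H2 forms at the carbon that bears the methyl-substituted carbon. One bond is gone: B2-H2 breaks, and H2 passes from boron to C4. C8-C4, triple on the left, is drawn double on the right. Each alkene carbon carries one hydrogen and one other substituent: C8 the boron ring, C4 the carbon with the methyl and trifluoromethyl groups. These two substituents are drawn trans across the double bond, and H2 and B2 stand cis. Only the level of the energy changes: the geometries are those of B3LYP-D3(BJ)/def2-SVP; all energies are electronic energies in the gas phase; a reaction energy is the difference between the separate, relaxed molecules of the two sides. This step's reaction energy is -54.5 kcal/mol at B3LYP-D3(BJ)/def2-SVP and -50.9 kcal/mol at ωB97M-V/def2-TZVP; that is a shift of +3.6 kcal/mol. Over 104 counted steps of this class, the same change of level shifts the reaction energy by +3.6 kcal/mol in the median, by +2.8 kcal/mol to +4.4 kcal/mol in eight of ten; this step, one of those counted, lies inside that span. For a further step of this class, the estimate of the reaction energy at ωB97M-V/def2-TZVP is the value at B3LYP-D3(BJ)/def2-SVP plus 3.6 kcal/mol, give or take 0.8 kcal/mol (how far the span above reaches from its median); it is the shift's spread that the margin measures: how near either level comes to the true value is another matter. On this step -54.5 kcal/mol plus 3.6 kcal/mol gives -50.9 kcal/mol, which is the value computed at ωB97M-V/def2-TZVP to the tenth.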